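Which groups sit on the reacting atoms in `CC[N+:7](=[CH2:6])[O-:8].O=C(C(F)(F)F)[CH:4]=[CH2:3]>>CC[N:7]1[CH2:6][C@@H:4](C(=O)C(F)(F)F)[CH2:3][O:8]1`?

The step drawn here, read from left to right, is a 1,3-dipolar cycloaddition of a nitrone to an alkene.

What does the nitrone bring? Its carbon C6 is a methylene end, double-bonded to N7. N7 bears an ethyl group and a formal positive charge, and O8, bonded to N7, bears a formal negative charge.

What does the alkene bring? Its carbon C3 is a methylene end, double-bonded to C4, and C4 bears a trifluoroacetyl group.

What stands on the product side? One molecule stands there, `CCN1C[C@@H](C(=O)C(F)(F)F)CO1`, and it contains a ring of five atoms.

Which bonds are new? Two bonds form. C6-C4 joins the methylene end of the nitrone to the alkene carbon that bears the trifluoroacetyl group. O8-C3 joins the oxygen of the nitrone to the methylene end of the alkene.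

Which bonds are gone? As drawn, neither double bond survives as a double bond: C6-N7 drops to a single bond, and C4-C3 drops to a single bond. The product is drawn with no formal charge on N7 or O8.

What is new at C4? In the product, C4 is a stereocentre, drawn with one configuration.

Each reaction energy is the difference between the separate, relaxed molecules of the two sides: what the product side has, less what the reactant side has; the geometries, the harmonic frequencies and the energies all come from one level, B3LYP-D3(BJ)/def2-SVP in the gas phase; in this class two molecules become one.

A correction of +4.2 kcal/mol leads from this step's reaction energy of -29.3 kcal/mol in electronic energy to -25.1 kcal/mol with zero-point energy.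

Every vibration keeps some energy even at absolute zero, its zero-point energy; where two molecules join, part of their translation and rotation turns into new vibrations, which add to the product side's zero-point energy.

For the 22,029 computed steps of whatever class in which two molecules become one, the largest with 28 non-hydrogen atoms, the correction has a median of +4.5 kcal/mol, and four in five lie between +3.4 kcal/mol and +5.6 kcal/mol; where no class is known, add 4.5 kcal/mol to the electronic reaction energy and keep a margin of 1.1 kcal/mol. That margin comes from the classes counted, most of them cycloadditions, and holds less often outside them.

Set apart as this class, 494 counted steps show a median correction of +4.2 kcal/mol, with +3.6 kcal/mol to +4.7 kcal/mol for four in five; this step lies inside that range.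

The class's rule gives a further step's reaction energy with zero-point energy as its electronic reaction energy plus 4.2 kcal/mol, give or take 0.6 kcal/mol, as far as that range reaches from the median; such a margin covers the correction alone and says nothing of how accurate either reaction energy is.

For this step the coarser estimate is -24.8 kcal/mol, the computed value -25.1 kcal/mol: 0.3 kcal/mol away, inside the coarser rule's margin of 1.1 kcal/mol.

With the class's median, -29.3 kcal/mol plus 4.2 kcal/mol, the estimate for this step, -25.1 kcal/mol, meets the computed value to the tenth; here the class's rule comes nearer.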